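What has to be known before anything can be claimed about this molecule? Start with what the two paths share. Both begin from the same structure, `FC(F)(F)[C:6](=[CH:11]/[CH:1]=[CH2:7])/[CH:10]=[CH:5]\[CH3:4]`, and both take H4 away from the methyl carbon C4. On each path the H4-C4 bond breaks. On each path C4-C5 rises to a double bond and C10-C6 rises to a double bond, while C5-C10 drops to a single bond and C6-C11 drops to a single bond. The trifluoromethyl group stays on C6. Each path forms one bond and breaks one bond.

The paths part at the question of where H4 lands. The one-five hydrogen shift to E-alkene is `C=C/[CH:11]=[C:6](C(F)(F)F)\[CH:10]=[CH:5]/[CH3:4]>>C=C[CH2:11]/[C:6](C(F)(F)F)=[CH:10]\[CH:5]=[CH2:4]`, and there the new bond is H4-C11, at the carbon that carries the vinyl group. The one-seven hydrogen shift to EZ-alkenes is `FC(F)(F)[C:6](=[CH:11]/[CH:1]=[CH2:7])/[CH:10]=[CH:5]\[CH3:4]>>FC(F)(F)[C:6](/[CH:11]=[CH:1]\[CH3:7])=[CH:10]/[CH:5]=[CH2:4]`, and there the new bond is H4-C7, at the vinyl end. On that path C11-C1 rises to a double bond and C1-C7 drops to a single bond. Its product, `C=C/C=C(\C=C/C)C(F)(F)F`, is drawn as the same structure as the reactant, whereas the one-five product is `C=C/C=C(\CC=C)C(F)(F)F`.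

Three things are open. How is H4 held between its two carbons at each transition state? How high does each transition state stand? What sets the two apart?

Take the geometry, and fix the terms for it: by bond order is meant the Wiberg bond order in the IAO basis, by charge the IAO charge, at B3LYP-D3(BJ)/def2-SVP. How do the two distances to H4 compare on the one-five path? In the optimised structure, H4-C11 at the transition state of the one-five hydrogen shift to E-alkene path, 1.47 Å, is longer than H4-C4, 1.41 Å. And on the one-seven path? The calculation finds that H4-C7 at the transition state of the one-seven hydrogen shift to EZ-alkenes path, 1.38 Å, and H4-C4, 1.36 Å, are about the same.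

Heights need a convention: the level is ωB97M-V/def2-TZVP//B3LYP-D3(BJ)/def2-SVP in the gas phase and the energies are given in electronic energy, unless something else is named; a barrier is counted from the reactant at its lowest located minimum. How high, then, does each path stand from the common zero? In the calculation, going from the one-seven hydrogen shift to EZ-alkenes path to the one-five hydrogen shift to E-alkene path raises the barrier in electronic energy above the reactant at its lowest located minimum at ωB97M-V/def2-TZVP//B3LYP-D3(BJ)/def2-SVP in the gas phase by 13.6 kcal/mol, from 28.7 kcal/mol to 42.3 kcal/mol. On these numbers, the one-seven hydrogen shift to EZ-alkenes path is favoured over the one-five hydrogen shift to E-alkene path, of the paths computed. Do the two sides of each reaction differ as well? Here, the reaction energy in electronic energy between the separate, relaxed molecules of the two sides at ωB97M-V/def2-TZVP//B3LYP-D3(BJ)/def2-SVP in the gas phase on the one-five hydrogen shift to E-alkene path, 4.0 kcal/mol, is higher than that on the one-seven hydrogen shift to EZ-alkenes path, 0.0 kcal/mol.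

What separates the transition states? Begin at the bond that both paths break: H4-C4 at the transition state of the one-seven hydrogen shift to EZ-alkenes path, 1.36 Å, is shorter than that bond at the transition state of the one-five hydrogen shift to E-alkene path, 1.41 Å. How far has each hydrogen transfer come? At the transition state of the one-seven hydrogen shift to EZ-alkenes path, H4-C4 and H4-C7 are about equally far along. For the rival path, at the transition state of the one-five hydrogen shift to E-alkene path, H4-C4 and H4-C11 are about equally far along. And the position of the saddle points along their paths? The transition state is central in both paths. Do the atoms that lose the hydrogen carry different charges? The two paths are about the same in the charge on H4 and the charge on C4, all at the transition state.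

How does the gap look from the calculation that supplied the geometries? The barrier in electronic energy above the reactant at its lowest located minimum at B3LYP-D3(BJ)/def2-SVP in the gas phase on the one-seven hydrogen shift to EZ-alkenes path, 21.1 kcal/mol, is lower than that on the one-five hydrogen shift to E-alkene path, 38.6 kcal/mol.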